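`CC[C:5]#[N+:6][N-:9]c1ccccc1.C[C:1]#[CH:4]>>CC[c:5]1[n:6][n:9](-c2ccccc2)[cH:4][c:1]1C`

`CC[C:5]#[N+:6][N-:9]c1ccccc1.CO[C:1]#[CH:4]>>CC[c:5]1[n:6][n:9](-c2ccccc2)[cH:4][c:1]1OC`

The two reactions drawn here belong to one class: read from left to right, each is a 1,3-dipolar cycloaddition of a nitrile imine to an alkyne.

What stays the same in both reactions is the nitrile imine, with its chain of three reacting atoms, C5, N6 and N9. C5 carries an ethyl group and is drawn triple-bonded to N6. N6 bears the formal positive charge, while N9 bears the formal negative charge and a phenyl ring. The partner in each reaction is a terminal alkyne with the triple bond C1-C4, and C4 carries a hydrogen atom. In the methyl member this alkyne is propyne; in the methoxy member it is methoxyethyne. Both members form the same two new bonds: C5-C1 joins one end of the chain to the alkyne, and N9-C4 joins the other end. No bond is drawn as breaking. C5-N6 and C1-C4, each drawn triple on the left, stand as ring bonds on the right. The one group that is changed sits directly on C1, an atom that gains a bond: a methyl group in the methyl member and a methoxy group, attached through its oxygen atom, in the methoxy member. Each product is a neutral pyrazole, a five-membered ring with two adjacent nitrogen atoms. Its ring runs through C5, N6, N9, C4 and C1, and the changed group stays on C1, between C4 and C5.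

The two barriers have the same kind of zero: the separated molecules; all barriers here are electronic energies from one level, B3LYP-D3(BJ)/def2-SVP; the energies in both media rest on the geometries optimised in the gas phase; gaps of 1.0 kcal/mol or less are left uncalled.

In the gas phase the barrier is 6.2 kcal/mol for the methyl member and 3.6 kcal/mol for the methoxy member; the methoxy member's is the lower by 2.6 kcal/mol.

In a conductor-like polarizable continuum model of acetonitrile, the methyl member has a barrier of 7.8 kcal/mol and the methoxy member one of 6.0 kcal/mol: the two lie 1.8 kcal/mol apart, and the methoxy member has the lower barrier.

The methyl member's barrier moves by +1.6 kcal/mol from the gas phase to the conductor-like model of acetonitrile, the methoxy member's by +2.4 kcal/mol; the gap, the methoxy member's barrier less the methyl member's, goes from -2.6 kcal/mol to -1.8 kcal/mol: a move of 0.8 kcal/mol.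

With 35 pairs of 56 reactions of this class counted, the median size of a barrier's move is 1.8 kcal/mol, that of a gap's move 0.5 kcal/mol; 0.8 kcal/mol or less is the move of eight gaps in ten; 20 of the pairs have a gap that is called in the gas phase: in the conductor-like model of acetonitrile the order is kept in 15 of these, turned round in none and too close to call in 5; this pair is among those counted.

If a further pair of this class is in question, carry the gap over from the gas phase to the conductor-like model of acetonitrile unchanged and allow 0.8 kcal/mol, which covers eight cases of ten; the barriers themselves move at least twice as far: 1.8 kcal/mol in the median against 0.5 kcal/mol; the 0.8 kcal/mol comes from the spread of the gaps' moves and says nothing of the error of the continuum model.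

Worked on this pair: a move of 0.8 kcal/mol, within the allowance of 0.8 kcal/mol; the pair's order holds: the methoxy member has the lower barrier in the gas phase and in the conductor-like model of acetonitrile.

How often such an estimate holds was counted on some computed cases of the class; for further cases it may hold less often.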